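We put the step on the board and read its bonds: `Clc1ccccc1[C:2]1=[CH:9][CH2:6][S:7][CH:1]=[CH:4]1>>Clc1ccccc1/[C:2]([CH:9]=[CH2:6])=[CH:4]/[CH:1]=[S:7]`. S7-C6 breaks, and it is the one bond that goes. The rest is a reshuffling of bond orders along the same atoms: S7-C1 rises to a double bond, C6-C9 rises to a double bond, and C2-C4 rises to a double bond, and C9-C2 drops to a single bond, as does C4-C1. The chlorophenyl group stays on C2 throughout.

The step drawn here, read from left to right, is a six-electron ring opening of a 2H-thiopyran, in which the bond from sulfur to the saturated ring carbon breaks, to an open-chain thiocarbonyl compound with a cis middle double bond.

Now the questions for the board. How high is the climb from the ring to the open chain? When we say "the barrier", which number do we mean, given that one saddle point can be quoted as several? How does that number move with the kind of energy, the level of theory and the medium? And where does the step end?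

We need a convention before we quote anything: unless the sentence names something else, read every energy as electronic energy at ωB97M-V/def2-TZVP on geometries from B3LYP-D3(BJ)/def2-SVP in the gas phase and every barrier as measured from the reactant at its lowest located minimum. For this saddle point, the calculation gives a barrier of 32.2 kcal/mol at ωB97M-V/def2-TZVP//B3LYP-D3(BJ)/def2-SVP in the gas phase, in electronic energy, above the reactant at its lowest located minimum.

That is the bare electronic energy, and we now walk through the other kinds of energy for the same saddle point. Zero-point energy is the vibrational energy that a molecule keeps even in its lowest vibrational state. With that term included, we write down a barrier of 31.0 kcal/mol at ωB97M-V/def2-TZVP//B3LYP-D3(BJ)/def2-SVP in the gas phase, in electronic energy with zero-point energy, above the reactant at its lowest located minimum. The barrier, counted from the reactant at its lowest located minimum, falls by 1.2 kcal/mol when electronic energy with zero-point energy takes the place of electronic energy at B3LYP-D3(BJ)/def2-SVP in the gas phase. Enthalpy is next on the board, with a barrier of 30.9 kcal/mol at ωB97M-V/def2-TZVP//B3LYP-D3(BJ)/def2-SVP in the gas phase, in enthalpy, above the reactant at its lowest located minimum. Free energy comes after it, and here we arrive at a barrier of 30.9 kcal/mol at ωB97M-V/def2-TZVP//B3LYP-D3(BJ)/def2-SVP in the gas phase, in free energy (harmonic, 1 atm), above the reactant at its lowest located minimum. The barrier, counted from the reactant at its lowest located minimum, falls by 1.3 kcal/mol when free energy (harmonic, 1 atm) takes the place of electronic energy at B3LYP-D3(BJ)/def2-SVP in the gas phase. Now we swap the treatment of the low modes, which brings us to a barrier of 30.9 kcal/mol at ωB97M-V/def2-TZVP//B3LYP-D3(BJ)/def2-SVP in the gas phase, in free energy (low modes after Grimme, 1 atm), above the reactant at its lowest located minimum. Then we change the standard state. The harmonic treatment stands at a barrier of 30.9 kcal/mol at ωB97M-V/def2-TZVP//B3LYP-D3(BJ)/def2-SVP in the gas phase, in free energy (harmonic, 1 M), above the reactant at its lowest located minimum, and the treatment after Grimme stands at a barrier of 30.9 kcal/mol at ωB97M-V/def2-TZVP//B3LYP-D3(BJ)/def2-SVP in the gas phase, in free energy (low modes after Grimme, 1 M), above the reactant at its lowest located minimum.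

Next we turn to the level of theory. With the saddle point and the minima on both sides kept as optimised at B3LYP-D3(BJ)/def2-SVP, the barrier in electronic energy above the reactant at its lowest located minimum in the gas phase comes to 23.9 kcal/mol at B3LYP-D3(BJ)/def2-SVP, 23.5 kcal/mol at B3LYP/6-31G(d), 24.5 kcal/mol at B3LYP-D3(BJ)/def2-TZVP, 29.6 kcal/mol at PBE0-D3(BJ)/def2-TZVP and 32.2 kcal/mol at ωB97M-V/def2-TZVP. We go through the shifts one pairing at a time. For the pairing with the small split-valence basis, going from B3LYP-D3(BJ)/def2-SVP to B3LYP/6-31G(d)//B3LYP-D3(BJ)/def2-SVP, in electronic energy in the gas phase, moves the barrier, counted from the reactant at its lowest located minimum, by 0.4 kcal/mol: the two values count as about the same (this shift includes the effect of dropping the dispersion correction). With the basis set alone changed, going from B3LYP-D3(BJ)/def2-SVP to B3LYP-D3(BJ)/def2-TZVP//B3LYP-D3(BJ)/def2-SVP, in electronic energy in the gas phase, moves the barrier, counted from the reactant at its lowest located minimum, by 0.6 kcal/mol: the two values count as about the same. With the functional changed as well, going from B3LYP-D3(BJ)/def2-SVP to PBE0-D3(BJ)/def2-TZVP//B3LYP-D3(BJ)/def2-SVP, in electronic energy in the gas phase, raises the barrier, counted from the reactant at its lowest located minimum, by 5.7 kcal/mol.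

One last variation remains. The barrier, counted from the reactant at its lowest located minimum, moves by 0.2 kcal/mol on the way from the gas phase into a conductor-like polarizable continuum model of acetonitrile, at B3LYP-D3(BJ)/def2-SVP, in electronic energy: the two values count as about the same, and the barrier, counted from the reactant at its lowest located minimum, moves by 0.1 kcal/mol on the way from the gas phase into the SMD (solvation model based on density) continuum model of acetonitrile, at B3LYP-D3(BJ)/def2-SVP, in electronic energy: the two values count as about the same. The barrier, counted from the reactant at its lowest located minimum, moves by 0.1 kcal/mol on the way from the gas phase into a conductor-like polarizable continuum model of toluene, at B3LYP-D3(BJ)/def2-SVP, in electronic energy: the two values count as about the same, and the barrier, counted from the reactant at its lowest located minimum, moves by 0.1 kcal/mol on the way from the gas phase into the SMD (solvation model based on density) continuum model of toluene, at B3LYP-D3(BJ)/def2-SVP, in electronic energy: the two values count as about the same.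

Where does the step lead? It carries a reaction energy of 21.5 kcal/mol at B3LYP-D3(BJ)/def2-SVP in the gas phase, in electronic energy, between the minima at the two ends of the path. It also carries a reaction energy of 27.4 kcal/mol at ωB97M-V/def2-TZVP//B3LYP-D3(BJ)/def2-SVP in the gas phase, in electronic energy, between the minima at the two ends of the path.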